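In `[CH:1]#[N+:5][NH-:6]`, C1 carries one hydrogen and is triply bonded to N5, N5 bears the formal positive charge, and N6 carries one hydrogen and the formal negative charge. In `CNC(=O)[CH:3]=[CH2:7]`, C3 bears the amide carbonyl, whose nitrogen carries a methyl group, and C7 is the unsubstituted methylene end of the C7-C3 double bond. The reaction as drawn is `[CH:1]#[N+:5][NH-:6].CNC(=O)[CH:3]=[CH2:7]>>CNC(=O)[C@@H:3]1[NH:6][N:5]=[CH:1][CH2:7]1`.

Reading the atom labels across the arrow gives the connectivity of the product. C1 is joined to C7 and N6 is joined to C3, so a chain of three atoms and a unit of two carbons close into a five-membered ring, in the sequence C3, N6, N5, C1, C7. Two bonds form in the same step, C1-C7 and N6-C3, and they tie the two ends of the chain to the two alkene carbons. The carbon end, C1, meets the methylene carbon C7, and the nitrogen end, N6, meets C3, the carbon that bears the amide. The amide group stays on C3 in the product, outside the ring.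

The drawing also settles the remaining bonds. C1-N5 drops to a double bond, which stands in the ring of the product, and C7-C3 drops to a single bond. N5-N6 is drawn as a single bond on both sides of the arrow. The product has no formal charges, and no hydrogen moves from one atom to another. C3 becomes a stereocentre, with its hydrogen, the amide group, N6 and C7 as its four substituents, and the product is drawn with one configuration there. At the saddle point the reacting atoms form a ring of five atoms, and the amide carbonyl is s-trans to the reacting C7-C3 double bond. How high is the barrier to this saddle point?

Each number in a solvent rests on single points at the gas-phase geometries, in electronic energy at B3LYP-D3(BJ)/def2-SVP, and is set against the gas phase; the barrier is counted from the complex of the two partners; up to 0.5 kcal/mol counts as about the same. For this ring closure, the calculation gives a barrier of 8.4 kcal/mol in the gas phase. The conductor-like model lowers the barrier by 0.9 kcal/mol in acetonitrile and lowers it by 0.4 kcal/mol in toluene: the second counts as about the same as in the gas phase. SMD lowers the barrier by 1.2 kcal/mol in acetonitrile and lowers it by 0.7 kcal/mol in toluene. The conductor-like model and SMD lie within 0.5 kcal/mol of each other in the barrier, for each solvent. By charge is meant the IAO charge. The labelled atoms are C1, N5 and N6 of the chain and C3 and C7 of the alkene, and at them C1-C7 and N6-C3 form, C1-N5 drops to a double bond and C7-C3 drops to a single bond. Signs aside, the labelled atoms bear 0.18 e less charge at the transition state than at the reactant end of the path. In every 100 steps computed alike whose labelled atoms bear over 0.10 e less charge, signs aside, at the transition state, acetonitrile in the conductor-like model lowers the barrier in 31, raises it in 33 and leaves it about the same in 36: this step belongs to the 31 with the lower barrier; in SMD acetonitrile lowers this step's barrier.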